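A: Here is the step: `C(c1[nH]c2ccccc2n1)n1cc([C@H]([C@@H]2[C:1](C(=O)OC2)=[CH2:8])O)c2c1ccc(Cl)c2.C[C:3](C)C>>C[C:3]([CH2:8][C:1]1[C@H](COC1=O)[C@@H](c1c2c(ccc(Cl)c2)n(c1)Cc1nc2c([nH]1)cccc2)O)(C)C`. C8-C3 forms, and no bond drawn breaks. C8-C1 becomes a single bond.

B: What sits on those atoms?

A: C3 is the radical carbon of the tert-butyl radical and carries three methyl groups. C8 is a methylene carbon with two hydrogens, and C1 is its only carbon neighbour in the substrate. C1 is a ring atom: one neighbour is the carbonyl carbon of the ester group, and the other ring neighbour bears the side chain with the hydroxyl group.

B: And the ring?

A: The ring holds five atoms, with the ester group inside it. In the product as drawn, C1 carries the unpaired electron and C8 stands between C1 and C3.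

B: What class of step is this?

A: As drawn, the step is an attack of a carbon radical at the methylene carbon of an alkene that bears a carbonyl group.

B: Two things are open. How close does C3 come to C8 in the transition structure, and how much has C8-C1 stretched there?

A: The transition state has C8-C3 of length 2.33 Å in the transition structure and C8-C1 measuring 1.35 Å at the transition state.

B: How do those lengths compare with the structures on either side?

A: Beside them stands C8-C1 measuring 1.33 Å at the start of the path. Next to that stand C8-C1 measuring 1.48 Å at the product end of the path and C8-C3 measuring 1.56 Å in the path's last minimum.

B: How high is the climb?

A: For the energies, values are gas-phase free energy (298 K and 1 atm, low modes after Grimme), measured from the partners' complex. The origin of both geometries and energies is OrbMol v2, which is a neural network potential. The calculation gives a barrier that comes to 3.0 kcal/mol. The barrier is counted from one arrangement and conformer of the partners, and a lower one is not ruled out.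

B: And the energy of the product side?

A: Next comes a reaction energy of -21.0 kcal/mol between the two end minima. The potential was fitted to ωB97M-V with def2-TZVPD.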